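Looking at `[CH:1]#[N+:8][O-:7].COc1ccc(C[C:4]#[CH:5])cc1>>COc1ccc(C[c:4]2[cH:1][n:8][o:7][cH:5]2)cc1`, are C1-C4 and O7-C5 the bonds that have to be made, and does any bond have to be broken?

The step drawn here, read from left to right, is a 1,3-dipolar cycloaddition of a nitrile oxide to an alkyne.

Yes, those are the two new bonds. C1-C4 joins the carbon of the nitrile oxide to the alkyne carbon that carries the substituent, and O7-C5 joins the oxygen of the nitrile oxide to the terminal alkyne carbon. The drawing marks none as broken outright, but two bonds do change what they are drawn as, and we will come to them once both partners are in view. In the nitrile oxide `[CH:1]#[N+:8][O-:7]`, N8 bears the formal positive charge and O7 the formal negative one, and a single hydrogen sits on C1. In the alkyne `[CH:5]#[C:4]Cc1ccc(OC)cc1`, C5 is the terminal carbon with its one hydrogen, and C4 holds a methylene group that links it to a benzene ring, with a methoxy group para to that methylene. The product `COc1ccc(C[c:4]2[cH:1][n:8][o:7][cH:5]2)cc1` is one molecule, an isoxazole, a five-membered ring with its oxygen and nitrogen adjacent. C1-N8 and C4-C5 are each drawn triple on the left, and each is drawn double within the ring on the right. N8 and O7 are formally neutral in the product.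

Energies, geometries and harmonic frequencies alike come from B3LYP-D3(BJ)/def2-SVP, gas phase; throughout this class two molecules become one; both reaction energies are differences between the separate, relaxed molecules of the two sides, product side less reactant side. The correction of this step is +6.1 kcal/mol: its reaction energy is -81.3 kcal/mol in electronic energy and -75.2 kcal/mol with zero-point energy. Every vibration keeps some energy even at absolute zero, its zero-point energy; one molecule made from two has more vibrations than the two had together. Class aside, over 22,029 computed steps in which two molecules become one, none larger than 28 non-hydrogen atoms, the corrections have their median at +4.5 kcal/mol; +3.4 kcal/mol to +5.6 kcal/mol holds four in five; so a step of no known class is estimated by its electronic reaction energy plus 4.5 kcal/mol, with 1.1 kcal/mol as the margin. That count is mostly of cycloadditions, though, and a whole class of any kind can lie outside its margin. In this class by itself 231 steps are counted: a median correction of +4.7 kcal/mol, with four in five from +3.9 kcal/mol to +5.1 kcal/mol; this step's own correction lies over that range. Knowing the class sharpens the estimate: add 4.7 kcal/mol to the electronic reaction energy of a further step to reach the one with zero-point energy, margin 0.8 kcal/mol (how far that range reaches from its median); such a margin covers the correction alone and says nothing of how accurate either reaction energy is. For this step the coarser estimate is -76.8 kcal/mol, the computed value -75.2 kcal/mol: 1.6 kcal/mol away, outside the coarser rule's margin of 1.1 kcal/mol. The class's rule on this step: -81.3 kcal/mol plus 4.7 kcal/mol gives -76.6 kcal/mol, 1.4 kcal/mol from the computed -75.2 kcal/mol, outside the class's margin of 0.8 kcal/mol; the nearer estimate is the class's.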